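In `C[C:8](=[CH:6][CH-:7][N+:1](c1cccc([N+](=O)[O-])c1)=[CH2:4])[CH3:3]>>C[C:8](/[CH:6]=[CH:7]\[N:1](c1cccc([N+](=O)[O-])c1)[CH3:4])=[CH2:3]`, which bonds have to be made and broken, and what becomes of the barrier of this step?

H3-C4 has to be made and H3-C3 has to be broken. The step drawn here, read from left to right, is a [1,6] shift of hydrogen from a methyl group, cis to the dipole on the far carbon of the vinyl group, to the methylene end of a vinyl azomethine ylide, giving an N-methyl-1-aminodiene.

Take the reactant along its chain. C3 is a methyl carbon carrying three hydrogens, H3 among them, and it is attached to C8. C8 also bears a second methyl group and is double-bonded to C6. C6 carries one hydrogen and is singly bonded to C7. C7 carries one hydrogen and the formal negative charge, and it is joined to N1. N1 carries the formal positive charge and is double-bonded to C4, a methylene carbon with two hydrogens. The third substituent on N1 is an aryl ring with a nitro group meta to N1. The chain C3, C8, C6, C7, N1, C4 has C3 and C4 at its ends, and H3 changes its partner from one end to the other. The drawn bonds along the chain change as well: C3-C8 rises to a double bond, C8-C6 drops to a single bond, C6-C7 rises to a double bond, and N1-C4 drops to a single bond. In the product, C3 is a methylene carbon with two hydrogens, C4 is a methyl carbon holding the former H3, C8 and N1 stand cis across the new C6-C7 double bond, and N1 and C7 carry no formal charge.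

One level throughout, B3LYP-D3(BJ)/def2-SVP, gas phase, geometries and harmonic frequencies included; in this class one molecule passes through the saddle point; each barrier is taken from the reactant at its lowest located minimum. At absolute zero the vibrations still hold energy, the zero-point energy; its change up to the saddle point corrects the electronic barrier. This step's barrier goes from 4.1 kcal/mol in electronic energy to 2.9 kcal/mol with zero-point energy: by -1.2 kcal/mol. Over 127 counted steps of the class: a median correction of -1.6 kcal/mol, -2.1 kcal/mol to -1.2 kcal/mol for four in five; this step's correction lies at the upper end of that range. The class's lesson for a further step: electronic barrier less 1.6 kcal/mol for the barrier with zero-point energy; a margin of 0.5 kcal/mol covered at least four in five counted steps. Applied here the rule yields 2.5 kcal/mol, the calculation 2.9 kcal/mol; that leaves 0.4 kcal/mol, which is inside the margin.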